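`[F:6][C:8][F:3].COc1ccccc1C(C)(C)[C:2]#[CH:9]>>COc1ccccc1C(C)(C)[C:2]1=[CH:9][C:8]1([F:6])[F:3]`

`[F:6][C:8][F:3].CC(C)(c1ccccc1F)[C:2]#[CH:9]>>CC(C)(c1ccccc1F)[C:2]1=[CH:9][C:8]1([F:6])[F:3]`

The two reactions shown share their class: either one, taken from left to right as drawn, is an addition of a singlet carbene to an alkyne (a cyclopropene forms).

The single change between the two structures is one substituent on the benzene ring: the 2-methoxyphenyl member carries a methoxy group where the 2-fluorophenyl member carries a fluorine atom. In both members, two molecules stand on the left-hand side. One is the carbene, whose carbon C8 bears the fluorine atoms F3 and F6. The other is a terminal alkyne, with C9 bearing the hydrogen and C2 joined to a quaternary carbon; that carbon carries two methyl groups and the benzene ring. On the right-hand side stands a single molecule, a cyclopropene with its three-membered ring. The ring atoms are C2, C9 and C8. The right-hand side has two bonds that the left-hand side lacks, C8-C9 and C8-C2. None of the bonds on the left-hand side is gone, though C9-C2, triple on the left-hand side, is double on the right-hand side. The changed group sits on the ring carbon next to the one that holds the quaternary carbon. That places it further off from the atoms whose bonds change: on each side, the quaternary carbon and two ring carbons lie between the group and C2.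

A reaction energy is, for both members, the difference between the separate, relaxed molecules of the two sides, left-hand side subtracted from right-hand side; lower means further towards the negative; at 1.0 kcal/mol or less apart, two reaction energies are too close to call; the four reaction energies are electronic energies, computed for the gas phase; the same structures, those optimised at B3LYP-D3(BJ)/def2-SVP, are used at both levels.

For the reaction energy at B3LYP-D3(BJ)/def2-SVP the calculation returns -60.1 kcal/mol for the 2-methoxyphenyl member and -57.2 kcal/mol for the 2-fluorophenyl member, so that the 2-methoxyphenyl member lies 2.9 kcal/mol lower.

At B3LYP-D3(BJ)/def2-TZVP, -51.3 kcal/mol is computed as the reaction energy of the 2-methoxyphenyl member, -49.5 kcal/mol as that of the 2-fluorophenyl member; the two differ by 1.8 kcal/mol, with the 2-methoxyphenyl member the lower.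

On paper, the 2-fluorophenyl member's reaction forwards and the 2-methoxyphenyl member's backwards add up to an exchange, whose energy is the 2-fluorophenyl member's reaction energy less the 2-methoxyphenyl member's.

On going from B3LYP-D3(BJ)/def2-SVP to B3LYP-D3(BJ)/def2-TZVP the reaction energy of the 2-methoxyphenyl member shifts by +8.8 kcal/mol, the one of the 2-fluorophenyl member by +7.7 kcal/mol; that takes the difference from +2.9 kcal/mol to +1.8 kcal/mol: a change of 1.1 kcal/mol.

The count for this class covers 177 pairs built from 135 reactions: one reaction energy shifts by 8.3 kcal/mol and a pair's difference by 0.4 kcal/mol (median sizes); in eight pairs out of ten the difference changes by 1.0 kcal/mol at most; of 79 pairs with a lower member at B3LYP-D3(BJ)/def2-SVP, that member is still the lower at B3LYP-D3(BJ)/def2-TZVP in 55, the other one in none, and the call is too close in 24; that count includes this pair.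

For a pair of the class that was not counted, the difference at B3LYP-D3(BJ)/def2-SVP is kept as the estimate at B3LYP-D3(BJ)/def2-TZVP, with 1.0 kcal/mol either way covering eight cases out of ten; the ranking is kept in 55 of 79 ranked pairs; one reaction energy alone shifts by 8.3 kcal/mol in the median, at least double the 0.4 kcal/mol of a difference; agreement between the two settings is counted; the accuracy of either level is a separate matter.

This pair: a change of 1.1 kcal/mol in the difference, outside the 1.0 kcal/mol that covers eight pairs in ten; the ranking is the same both times: the 2-methoxyphenyl member lies lower at B3LYP-D3(BJ)/def2-SVP and at B3LYP-D3(BJ)/def2-TZVP.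

How often such an estimate holds was counted on some computed cases of the class; for further cases it may hold less often.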